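What did the forecaster think at the first sight of `N#CC[N:5]=[N+:8]=[N-:4].O=[N+]([O-])c1cccc(C[C:7]#[CH:3])c1>>N#CC[n:5]1[n:8][n:4][c:7](Cc2cccc([N+](=O)[O-])c2)[cH:3]1`? The forecaster reasoned that the three nitrogens would add across the triple bond in a single transition state, and that both new bonds would grow together.

The step drawn here, read from left to right, is a 1,3-dipolar cycloaddition of an azide to an alkyne. Partner A is `N#CC[N:5]=[N+:8]=[N-:4]`, which bears N4, N5 and N8, and partner B is `[CH:3]#[C:7]Cc1cccc([N+](=O)[O-])c1`, which bears C3 and C7.

Read the drawing with me. N5 carries the cyanomethyl group, N4 is the terminal nitrogen, and N8 stands between them. C3 is the terminal alkyne carbon with its hydrogen. C7 is the internal alkyne carbon, joined to the methylene group that leads to the ring bearing the nitro group. Two new bonds are drawn, N5-C3 and N4-C7. The product ring has five members, three nitrogens and two carbons.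

How high should the climb be, from the drawing alone? The forecaster reasoned that the cyanomethyl group would pull electron density out of the azide. It thought the nitro group would act on the alkyne only weakly, because a saturated carbon would insulate the ring from the triple bond. The forecaster concluded that neither partner would be strongly activated, and that the barrier should sit in the range of unactivated additions of this kind.

And the two new bonds? The forecaster judged N4 the more reactive end of the azide and C7 the better-polarized alkyne carbon, so it expected N4-C7 to be somewhat more advanced at the transition state. N5-C3 was expected to be a little longer, since the substituted nitrogen should be the harder end to bond. The forecaster pictured both partners as only partly bent, and it concluded that the transition state would sit in the middle of the path.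

Now let us see what the calculation has to say. Before any energy, you need the convention: unless something else is named, an energy here is a free energy (harmonic, 1 atm) at ωB97M-V/def2-TZVP on geometries from B3LYP-D3(BJ)/def2-SVP in the gas phase and a barrier is counted from the complex of the two partners. How high is the climb, then? In the calculation, level after level on the same structures (the saddle point and the minima on both sides, from B3LYP-D3(BJ)/def2-SVP), the barrier in free energy (harmonic, 1 atm) above the complex of the two partners in the gas phase reads 24.0 kcal/mol at B3LYP-D3(BJ)/def2-SVP, 27.2 kcal/mol at M06-2X/6-31G(d), 29.3 kcal/mol at M06-2X/def2-TZVP, 27.8 kcal/mol at ωB97X-D/def2-TZVP and 26.9 kcal/mol at ωB97M-V/def2-TZVP. The blind forecast of 29.0 kcal/mol for the barrier in free energy (harmonic, 1 atm) above the complex of the two partners at ωB97M-V/def2-TZVP//B3LYP-D3(BJ)/def2-SVP in the gas phase turned out 2.1 kcal/mol too high.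

Over the whole step, the calculation has a -61.1 kcal/mol reaction energy between the minima at the two ends of the path, in free energy (harmonic, 1 atm) at ωB97M-V/def2-TZVP//B3LYP-D3(BJ)/def2-SVP in the gas phase. What about the frontier orbitals? Partner A has the HOMO of partner A at -7.9 eV at B3LYP-D3(BJ)/def2-SVP and the LUMO of partner A at -1.6 eV at B3LYP-D3(BJ)/def2-SVP. Partner B has the HOMO of partner B at -7.5 eV at B3LYP-D3(BJ)/def2-SVP and the LUMO of partner B at -2.5 eV at B3LYP-D3(BJ)/def2-SVP. Which pairing lies closer? The gap from the HOMO of partner B to the LUMO of partner A at B3LYP-D3(BJ)/def2-SVP, 5.9 eV, is larger than the gap from the HOMO of partner A to the LUMO of partner B at B3LYP-D3(BJ)/def2-SVP, 5.4 eV.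

Turn now to the saddle point itself. The optimised structure has N5-C3 at 2.19 Å at the transition state. The forecast of 2.25 Å for N5-C3 turned out 0.06 Å too long, which counts as a hit. The other forming bond stands with N4-C7 at 2.18 Å. The forecast of 2.15 Å for N4-C7 turned out 0.03 Å too short, which counts as a hit. For comparison, the path closes with N5-C3 at 1.36 Å at the product end of the path and N4-C7 at 1.37 Å.

How far have the bonds come by the saddle point? First you need the definitions: charges are IAO charges and bond orders are Wiberg bond orders in the IAO basis, at B3LYP-D3(BJ)/def2-SVP. The forming bonds show an N5-C3 bond order of 0.28 at the transition state and an N4-C7 bond order of 0.29. In the old framework you find an N8-N4 bond order of 2.14 and a C3-C7 bond order of 2.54. The two forming bonds have made 22% of their change in bond order on average. The blind forecast that the transition state would be central does not hold: the transition state is early.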